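`C[Si](C)(C)Cc1ccc[n:9][c:3]1[N:2]=[N+:5]=[N-:1]>>C[Si](C)(C)Cc1ccc[n:9]2[c:3]1[n:2][n:5][n:1]2`

`CC(=O)OCc1ccc[n:9][c:3]1[N:2]=[N+:5]=[N-:1]>>CC(=O)OCc1ccc[n:9]2[c:3]1[n:2][n:5][n:1]2`

The pair shown is made of two reactions of a single class: each time, from left to right as drawn, an azide-tetrazole ring closure.

One bond is new on the right-hand side of both the (trimethylsilyl)methyl member and the acetoxymethyl member: N9-N1, which joins the ring nitrogen N9 to N1, the end nitrogen of the azide. No bond is gone. On the left-hand side of each member stands a pyridine whose ring carbon C3, bonded to N9, carries an open azide chain running N2, N5, N1. As drawn there, N5 bears a plus charge and N1 a minus charge. On the right-hand side stands a molecule of two fused rings: N9-N1 closes a five-membered ring of N9, C3, N2, N5 and N1, with C3 and N9 shared with the six-membered ring, and both formal charges are gone. The one group changed from member to member is the substituent named in each member's title, (trimethylsilyl)methyl in one and acetoxymethyl in the other. On both sides of each reaction it stands on the ring carbon bonded to C3, next to the atom that carries N2 and two ring bonds away from N9.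

The same structures, those optimised at B3LYP-D3(BJ)/def2-SVP, are used at both levels; for both members the reaction energy is taken between the reactant and the product, each at its lowest located minimum, right-hand side less left-hand side; lower means further towards the negative; at 1.0 kcal/mol or less apart, two reaction energies are too close to call; the four reaction energies are electronic energies, computed for the gas phase.

Taken at B3LYP-D3(BJ)/def2-SVP, the reaction energy is -0.9 kcal/mol in the (trimethylsilyl)methyl member's case and 0.7 kcal/mol in the acetoxymethyl member's: a difference of 1.6 kcal/mol, and the (trimethylsilyl)methyl member lies lower.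

At B3LYP-D3(BJ)/def2-TZVP the (trimethylsilyl)methyl member shows a reaction energy of -0.8 kcal/mol, the acetoxymethyl member one of 0.7 kcal/mol: the (trimethylsilyl)methyl member is lower in reaction energy by 1.5 kcal/mol.

The acetoxymethyl member's reaction energy less the (trimethylsilyl)methyl member's equals the energy of an exchange on paper, in which the acetoxymethyl member's reaction runs forwards and the (trimethylsilyl)methyl member's backwards.

Between B3LYP-D3(BJ)/def2-SVP and B3LYP-D3(BJ)/def2-TZVP the shifts in reaction energy are +0.1 kcal/mol for the (trimethylsilyl)methyl member, 0.0 kcal/mol for the acetoxymethyl member; that takes the difference from +1.6 kcal/mol to +1.5 kcal/mol: a change of 0.1 kcal/mol.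

From 391 reactions of this class 447 pairs were formed and counted: a pair's difference changes by a median of 0.1 kcal/mol, against 0.1 kcal/mol for a reaction energy alone, both as sizes; in eight pairs out of ten the change is 0.3 kcal/mol or less; ranking is possible at B3LYP-D3(BJ)/def2-SVP for 162 pairs: at B3LYP-D3(BJ)/def2-TZVP the ranking comes out the same in 153, opposite in none, too close to call in 9; this pair is one of the pairs counted for the class.

For a pair of the class that was not counted, the difference at B3LYP-D3(BJ)/def2-SVP serves as the estimate at B3LYP-D3(BJ)/def2-TZVP, to within 0.3 kcal/mol eight times out of ten; the ranking is kept in 153 of 162 ranked pairs; for a single reaction energy the median shift, 0.1 kcal/mol, is not above the 0.1 kcal/mol by which a difference changes; agreement between the two settings is counted; the accuracy of either level is a separate matter.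

Carried over unchanged, this pair's difference would be off by 0.1 kcal/mol, within the 0.3 kcal/mol allowed; the ranking is the same both times: the (trimethylsilyl)methyl member lies lower at B3LYP-D3(BJ)/def2-SVP and at B3LYP-D3(BJ)/def2-TZVP.

How often such an estimate holds was counted on some computed cases of the class; for further cases it may hold less often.

On the same geometries the more reliable ωB97M-V/def2-TZVP gives reaction energies of -4.9 kcal/mol for the acetoxymethyl member and -6.6 kcal/mol for the (trimethylsilyl)methyl member. In electronic energy the step for the acetoxymethyl member is therefore downhill, not uphill.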